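Reading this as a synthetic chemist, I start with the drawing and what hangs on each reacting atom. The alkene is `C/[CH:1]=[CH:4]\CC#N`. C1 carries a methyl group and C4 carries a cyanomethyl arm, with the cyano group one carbon away from the double bond. Each of these two alkene carbons also keeps one hydrogen.

The three-atom partner in the hydrogen member is `[CH:7]#[N+:5][CH2-:8]`. It runs from C7 through N5 to C8, with a formal positive charge on N5, a formal negative charge on C8 and a methylene end at C8. C7 bears a hydrogen. The phenyl member uses `c1ccc([C:7]#[N+:5][CH2-:8])cc1`, where a phenyl ring stands on C7 in place of that hydrogen. Nothing else differs between the two.

The reaction as drawn for the hydrogen member is `[CH:7]#[N+:5][CH2-:8].C/[CH:1]=[CH:4]\CC#N>>C[C@@H:1]1[CH2:8][N:5]=[CH:7][C@@H:4]1CC#N`. C7-C4 forms, C8-C1 forms, N5-C7 drops from a triple to a double bond and C4-C1 drops to a single bond. The product is a five-membered ring holding one nitrogen. The group that varies therefore sits directly on an atom that gains a bond.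

From the structures one would expect the phenyl ring to work against the reaction. The forecaster reasoned that the ring would delocalize the electron density of the three-atom partner. It mistakenly took that to lower the partner's filled frontier orbital, which conjugation with a phenyl ring in fact raises, and so expected a weaker partner for the alkene. On that view, with a hydrogen on C7 the partner should stay highly reactive. The ring would also stand where C7 must approach C4 and its cyanomethyl arm. The forecaster expected the hydrogen member to have the lower barrier, and it guessed a size for the gap.

Energies are given in electronic energy at ωB97M-V/def2-TZVP//B3LYP-D3(BJ)/def2-SVP in the gas phase and a barrier is counted from the separated molecules, unless something else is named. Concerning the ranking of the two members, the blind forecast that the hydrogen member would have the lower barrier does not hold: the barrier in electronic energy above the separated molecules at ωB97M-V/def2-TZVP//B3LYP-D3(BJ)/def2-SVP in the gas phase for the hydrogen member, 7.1 kcal/mol, is higher than that for the phenyl member, 5.4 kcal/mol. The blind forecast of 4.0 kcal/mol for the gap by which the hydrogen member would lie below the other, both barriers taken in electronic energy above the separated molecules at ωB97M-V/def2-TZVP//B3LYP-D3(BJ)/def2-SVP in the gas phase, came out 5.7 kcal/mol too large. In the calculation, the barrier in electronic energy above the separated molecules at ωB97M-V/def2-TZVP//B3LYP-D3(BJ)/def2-SVP in the gas phase of the phenyl member lies 1.7 kcal/mol below that of the hydrogen member.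

Next come the two transition states, beginning with the bonds that form. Charges are IAO charges and bond orders are Wiberg bond orders in the IAO basis, at B3LYP-D3(BJ)/def2-SVP. C8-C1 and C7-C4 are about equally far along at the transition state of the hydrogen member, and C8-C1 and C7-C4 are about equally far along at the transition state of the phenyl member. The transition state is early in both members. Set side by side, the two members are about the same in the mean share of their change in bond order that the two forming bonds have made, the charge on C4, the charge on C1 and the synchronicity, all at the transition state.

The atom that carries the varied group is the next place to look. At C7, the charge on C7 at the transition state of the hydrogen member, -0.12 e, is more negative than that at the transition state of the phenyl member, 0.06 e. At the methylene end of the chain, the charge on C8 at the transition state of the hydrogen member, -0.22 e, is more positive than that at the transition state of the phenyl member, -0.25 e.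

The step ends at `C[C@@H]1CN=C[C@@H]1CC#N` for the hydrogen member and `C[C@@H]1CN=C(c2ccccc2)[C@@H]1CC#N` for the phenyl member, and the reaction energy in electronic energy between the separate, relaxed molecules of the two sides at ωB97M-V/def2-TZVP//B3LYP-D3(BJ)/def2-SVP in the gas phase for the hydrogen member, -76.1 kcal/mol, is higher than that for the phenyl member, -77.9 kcal/mol. The calculation also carries a second pair of barriers, and the barrier in electronic energy above the separated molecules at B3LYP-D3(BJ)/def2-SVP in the gas phase for the phenyl member, 1.6 kcal/mol, is lower than that for the hydrogen member, 4.1 kcal/mol.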